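Which bonds change in `Cl/[CH:7]=[CH:9]/[CH:8]=[CH2:1].N#C[C:4]#[C:2]C#N>>N#C[C:4]1=[C:2](C#N)[C@H:7](Cl)[CH:9]=[CH:8][CH2:1]1`, and what does each reacting atom bear on either side of the arrow?

The bonds change in a ring of six atoms at the saddle point: C1, C8, C9, C7, C2 and C4. As drawn, from left to right, this step is a Diels-Alder reaction with an alkyne as the dienophile.

The diene `[CH2:1]=[CH:8]/[CH:9]=[CH:7]/Cl` is an open chain of four carbons with two double bonds, C1-C8 and C9-C7, joined by the single bond C8-C9. C1 is the methylene end and bears two hydrogens. C8 and C9 bear one hydrogen each. C7, the other end of the chain, bears one hydrogen and a chlorine, and as drawn the chlorine and C8 stand trans across the C9-C7 double bond. The dienophile `N#C[C:4]#[C:2]C#N` has two alkyne carbons, C4 and C2, joined by a triple bond. Each of them bears one cyano group and no hydrogen.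

Two bonds form, both between the two molecules: C1-C4 forms, and C7-C2 forms. The methylene end of the diene is thus joined to C4, and the chlorine-bearing end to C2. No bond breaks. Within the diene, C1-C8 drops to a single bond, C9-C7 drops to a single bond, and C8-C9 rises to a double bond. Within the alkyne, C4-C2 drops to a double bond.

The product `N#C[C:4]1=[C:2](C#N)[C@H:7](Cl)[CH:9]=[CH:8][CH2:1]1` has a new six-membered carbon ring with two double bonds in it. Every atom of both molecules stands in this product. C1 is now a ring methylene, C7 is a ring carbon bearing the chlorine and one hydrogen and is drawn as a stereocentre, and C4 and C2 each still bear a cyano group.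

Both barriers count from the separated molecules, at B3LYP-D3(BJ)/def2-SVP, with geometries and harmonic frequencies of that level, as ideal gases at 298.15 K and 1 atm each; in this class two molecules meet at the saddle point. From electronic to Gibbs free energy a barrier adds three changes: zero-point energy, thermal enthalpy, and entropy times minus the temperature. A correction of +12.3 kcal/mol leads from 11.5 kcal/mol in electronic energy to 23.8 kcal/mol in free energy. By itself the entropy term is +11.9 kcal/mol: two molecules that moved freely are one unit at the saddle point, and that motion is now vibration. 78 reactions counted for the class: a median correction of +12.2 kcal/mol, four in five between +11.3 kcal/mol and +12.6 kcal/mol; here it lies inside that range. A margin of 0.9 kcal/mol around the electronic barrier plus 12.2 kcal/mol took in at least four in five of these reactions: keep it for a further reaction. For this reaction the sum is 23.7 kcal/mol, the computed barrier 23.8 kcal/mol: a gap of 0.1 kcal/mol, inside the margin.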